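`C[N:8]=[CH2:5].C=[CH:6][N:2](N)O`

Two bonds have to be made, C5-N2 and N8-C6, and one has to be broken, N2-C6, while C5-N8 drops to a single bond. The partners are `[CH2:5]=[N:8]C` and `C=[CH:6][N:2](N)O`, and the product is `C=[CH:6][N:8](C)[CH2:5][N:2](N)O`. Read off the drawn structures, the vinyl group, attached through C6, passes from N2 to N8. The methylene carbon C5 stays on N8 and gains N2 as a new neighbour, and the amino and hydroxy groups stay on N2. At the saddle point the reacting atoms C5, N8, C6 and N2 form a ring of four atoms.

Before any barrier is trusted, what has to be known? The origin of the geometries, to begin with. The saddle point and the minima on both sides were optimised at B3LYP-D3(BJ)/def2-SVP in gas phase, and each other level here is a single point on those geometries. That leaves two open questions. How high is the saddle point at the geometry's own level? And how far does that number differ from level to level? One convention comes ahead of any number: unless something else is named, an energy here is an electronic energy at B3LYP-D3(BJ)/def2-SVP in the gas phase, and a barrier is counted from the separated molecules.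

For the geometry's own level, the calculation arrives at a barrier of 50.8 kcal/mol in electronic energy above the separated molecules at B3LYP-D3(BJ)/def2-SVP in the gas phase. A sceptic asks next what a single number of this kind is worth alone. Start with the level whose name stands closest to the geometry's own. The single point there yields a barrier of 58.1 kcal/mol in electronic energy above the separated molecules at B3LYP/def2-SVP//B3LYP-D3(BJ)/def2-SVP in the gas phase. What separates this from the starting value? Set against B3LYP-D3(BJ)/def2-SVP, B3LYP/def2-SVP//B3LYP-D3(BJ)/def2-SVP raises the barrier, counted from the separated molecules, by 7.3 kcal/mol, both in electronic energy in the gas phase.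

Now a level with another name altogether. Its single point comes to a barrier of 50.6 kcal/mol in electronic energy above the separated molecules at M06-2X/def2-TZVP//B3LYP-D3(BJ)/def2-SVP in the gas phase. The same question applies here, and it needs its own answer: set against B3LYP-D3(BJ)/def2-SVP, M06-2X/def2-TZVP//B3LYP-D3(BJ)/def2-SVP moves the barrier, counted from the separated molecules, by 0.2 kcal/mol, which counts as about the same, both in electronic energy in the gas phase.

One level is still unheard. Computed on those geometries, it delivers a barrier of 51.3 kcal/mol in electronic energy above the separated molecules at ωB97M-V/def2-TZVP//B3LYP-D3(BJ)/def2-SVP in the gas phase. What is the distance from the starting value this time? Set against B3LYP-D3(BJ)/def2-SVP, ωB97M-V/def2-TZVP//B3LYP-D3(BJ)/def2-SVP moves the barrier, counted from the separated molecules, by 0.6 kcal/mol, which counts as about the same, both in electronic energy in the gas phase.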